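`C[CH2:1][NH:6]CC#N`

N6-H1 forms and C1-H1 breaks in the step `C[CH2:1][NH:6]CC#N>>C[CH-:1][NH2+:6]CC#N`. In this step, as in every member of its class, a hydrogen-nitrogen bond forms and a carbon-hydrogen bond breaks; the members are steps that start from one molecule, all from two public data sets and recomputed here. The sorting looks at the changing bonds and at which of them share an atom, at nothing beyond in the molecule; the members hold up to 9 non-hydrogen atoms. The reactant is an open-chain secondary amine, neutral, with no formal charge on any atom. Three substituents stand on N6: an ethyl group, a cyanomethyl group and one hydrogen. The ethyl group is attached through its methylene carbon, C1, directly bonded to N6. Besides N6, C1 carries a methyl group and two hydrogens, and H1 is one of these two. The cyano group is separated from N6 by one methylene carbon. H1 passes between two directly bonded atoms: C1-H1 breaks at one end of the C1-N6 link, and the new bond N6-H1 forms at the other. The product has N6 bearing two hydrogens and a formal positive charge, and C1 bearing one hydrogen and a formal negative charge; the two charges stand on neighbouring atoms, and the molecule as a whole is neutral. On geometries from B3LYP-D3(BJ)/def2-SVP throughout: electronic energies in the gas phase, with barriers from the minimum at the reactant end of the path. Between B3LYP-D3(BJ)/def2-SVP and ωB97M-V/def2-TZVP this step's barrier moves by -0.6 kcal/mol: from 86.3 kcal/mol to 85.7 kcal/mol. The 223 steps of its class computed alike show -0.8 kcal/mol in the median for that change, eight of ten between -2.2 kcal/mol and +1.9 kcal/mol: this step lies inside that span. A median move of -0.8 kcal/mol is less than the scatter around it: the allowance counts for more than the median; what carries over to a next step computed alike is the barrier at B3LYP-D3(BJ)/def2-SVP plus the class's median, with an allowance of 2.7 kcal/mol, as an estimate of the barrier at ωB97M-V/def2-TZVP: eight of ten or more of the counted steps lay inside. Left as it stands, this step's 86.3 kcal/mol at B3LYP-D3(BJ)/def2-SVP lies 0.6 kcal/mol from its barrier at ωB97M-V/def2-TZVP; the sum with the median, 85.5 kcal/mol, is 0.2 kcal/mol off, within the allowance. This step belongs to the 223 steps counted.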